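A synthetic chemist looks at a drawing before anything else, and the forecaster had the same view: it saw the structures, the bonds that change and what was asked, and it saw no number from the calculation. The step as drawn is `CCOC(=O)c1c([CH:4]=[O:9])c(C)n(-c2ccccc2)c1C.O=[C:11]([C@@H]1CCC[N:3]1[C:1]1=[CH:10]CCCC1)[OH:2]>>CCOC(=O)c1c([C@@H:4]([OH:9])[C@@H:10]2CCCC/[C:1]2=[N+:3]2/CCC[C@H]2[C:11](=O)[O-:2])c(C)n(-c2ccccc2)c1C`. The reaction is an addition of a proline enamine to an aldehyde. The substrate holds C4 as an aldehyde carbon double-bonded to O9. The cyclohexanone proline enamine holds a double bond C1-C10, with N3 on C1, and an acid group whose O2 bears H2. In the product C4-C10 and O9-H2 are new bonds and H2-O2 is lost. C1-C10 drops to a single bond, N3-C1 rises to a double bond and C4-O9 drops to a single bond. The drawn product carries a plus charge on N3 and a minus charge on O2.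

The forecaster judged the aldehyde a poor electrophile. The forecaster reasoned that the ring bearing the aldehyde group would donate into the carbonyl group. It reasoned that the neighbouring ester group and ring methyl group would hinder the approach of the cyclohexene ring. The forecaster expected a tighter forming C4-C10 bond than a plainer aldehyde would give. It reasoned that a bare negative oxygen beside the positive nitrogen would be very costly. It expected O9 to take up the proton as the carbon-carbon bond forms. The forecaster expected the proton to sit past the midpoint at the saddle point, closer to O9 than to O2. For the barrier it reasoned that the electronic energy should be positive. The forecaster assumed that contact between the acid and the carbonyl group would offset part of the intrinsic cost. It reasoned that bringing two molecules together would add a further free-energy cost on top.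

The neural network potential OrbMol v2 gave energies and geometries alike. Throughout, barriers are measured from the separated molecules and given as gas-phase free energy (298 K, 1 atm, low modes after Grimme), unless said otherwise. For this step the calculation gives a barrier of 20.3 kcal/mol. The blind forecast of 24.0 kcal/mol for the barrier came out 3.7 kcal/mol too high. Only one starting conformer was followed.

Now the bonds themselves, where GFN2-xTB supplied the Wiberg bond orders. The new carbon-carbon bond shows a C4-C10 distance of 1.59 Å at the product end of the path and a C4-C10 distance of 1.92 Å at the transition state. The forecast of 1.95 Å for C4-C10 came out 0.03 Å too long. That bond carries C4-C10 with a bond order of 0.50. The enamine part of the molecule shows C1-C10 with a bond order of 1.28 and N3-C1 with a bond order of 1.42. The aldehyde carbon and the acid group give C4-O9 with a bond order of 1.31 and O2-C11 with a bond order of 1.27. Around the moving hydrogen the picture has H2-O2 with a bond order of 0.57 and O9-H2 with a bond order of 0.25.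

Next, the distances to that hydrogen. The acid group shows an H2-O2 distance of 0.98 Å at the reactant end of the path, and the product shows an O9-H2 distance of 0.99 Å at the product end of the path. At the saddle point, O9-H2 at the transition state, 1.34 Å, is longer than H2-O2, 1.09 Å. The forecaster's guess that the proton would sit closer to O9 than to O2 did not hold. The blind forecast of 1.25 Å for O9-H2 at the transition state came out 0.09 Å too short. The potential was fitted to reproduce ωB97M-V/def2-TZVPD. A fit to DFT on like steps lowered the energy of the saddle point by three tenths of a kcal/mol.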